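`[CH3:9][OH:4].FC(F)(F)[C:7](C1OCCO1)=[O:3]>>[CH2:9]=[O:4].FC(F)(F)[C@H:7](C1OCCO1)[OH:3]`

`[CH3:9][OH:4].FC(F)(F)[C:7](c1ccccn1)=[O:3]>>[CH2:9]=[O:4].FC(F)(F)[C@H:7](c1ccccn1)[OH:3]`

One class holds both reactions shown: taken from left to right as drawn, either one is an uncatalysed transfer of two hydrogens from an alcohol to a carbonyl group.

The single change between the two structures is the group on C7: a five-membered acetal ring in the 1,3-dioxolan-2-yl member, a pyridine ring in the 2-pyridyl member. The left-hand side of each reaction holds methanol, with C9 bearing H9 and O4 bearing H4, and a ketone whose carbonyl carbon C7 carries the changed group and a trifluoromethyl group, with O3 as the carbonyl oxygen. The right-hand side of each holds formaldehyde, made up of C9 and O4, and a secondary alcohol with its hydroxyl oxygen O3 on C7. Two bonds form in both members, H9-C7 and H4-O3, and two break, H9-C9 and O4-H4. C7-O3 drops to a single bond, and C9-O4 rises to a double bond. The changed group is bonded directly to C7 on both sides, on an atom whose bonds change. In the 1,3-dioxolan-2-yl member, its point of attachment is the ring carbon between the two ring oxygens; in the 2-pyridyl member, it is the ring carbon beside the ring nitrogen.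

Neither the kind of energy nor the medium changes: each number is an electronic reaction energy in the gas phase; one definition serves both members: right-hand side less left-hand side, taken between the separate, relaxed molecules of the two sides; the structures of reactants and products were optimised once, at B3LYP-D3(BJ)/def2-SVP, and both levels use them; which member has the lower, that is the more negative, reaction energy is said only for differences above 1.0 kcal/mol.

At B3LYP/def2-SVP the 1,3-dioxolan-2-yl member shows a reaction energy of -6.2 kcal/mol, the 2-pyridyl member one of -1.9 kcal/mol: a difference of 4.3 kcal/mol, and the 1,3-dioxolan-2-yl member lies lower.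

Taken at B3LYP-D3(BJ)/def2-SVP, the reaction energy is -7.0 kcal/mol in the 1,3-dioxolan-2-yl member's case and -3.0 kcal/mol in the 2-pyridyl member's; the difference comes to 4.0 kcal/mol, and the lower value belongs to the 1,3-dioxolan-2-yl member.

On paper, the 2-pyridyl member's reaction forwards and the 1,3-dioxolan-2-yl member's backwards add up to an exchange, whose energy is the 2-pyridyl member's reaction energy less the 1,3-dioxolan-2-yl member's.

On going from B3LYP/def2-SVP to B3LYP-D3(BJ)/def2-SVP the reaction energy of the 1,3-dioxolan-2-yl member shifts by -0.8 kcal/mol, the one of the 2-pyridyl member by -1.1 kcal/mol; the difference between the two changes by 0.3 kcal/mol, from +4.3 kcal/mol to +4.0 kcal/mol.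

Within the class (249 counted pairs from 225 reactions), this change of level shifts a reaction energy by 0.6 kcal/mol and the difference within a pair by 0.2 kcal/mol, median sizes; in eight pairs out of ten the difference changes by at most 0.4 kcal/mol; a lower member is named at B3LYP/def2-SVP in 162 pairs; at B3LYP-D3(BJ)/def2-SVP that member stays lower in 152, gives way in none, and the call is too close in 10; this pair is part of that count.

Looking ahead to the next pair of this class, the difference at B3LYP/def2-SVP is kept as the estimate at B3LYP-D3(BJ)/def2-SVP, with 0.4 kcal/mol either way covering eight cases out of ten; the ranking is kept in 152 of 162 ranked pairs; for a single reaction energy the median shift is 0.6 kcal/mol, two times the difference's 0.2 kcal/mol or more; the accuracy of either level is not what these counts test.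

The rule, applied to this pair, misses by 0.3 kcal/mol, within the 0.4 kcal/mol allowed; the 1,3-dioxolan-2-yl member stays the lower member, at B3LYP/def2-SVP and at B3LYP-D3(BJ)/def2-SVP.

How often such an estimate holds was counted on some computed cases of the class; for further cases it may hold less often.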